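Look at the starting molecule with me, `C/[C:7](O)=[C:2](/N)[CH:6]=O`, and read what sits where. C7 carries a methyl group and a hydroxyl group. C2, joined to C7 by a double bond, carries an amino group and the aldehyde carbon C6. C6 holds a carbonyl oxygen and the hydrogen H6. Now look at what comes out, `C[C@:7]1(O)[C:6](=O)[C@H:2]1N`. What has happened? C7, C2 and C6 are now joined into a ring of three carbon atoms, and the former H6 stands on C2.

Which bonds have to change for that? C7-C6 forms and closes the carbon ring. C6-H6 breaks, and C2-H6 forms, so the aldehyde hydrogen moves to the neighbouring carbon. C7-C2 drops to a single bond. At the saddle point the reacting atoms C7, C2, H6 and C6 form a ring of four atoms.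

You now have the step. How high is its barrier, and how does the number differ when the same structures are handed to another level? A convention comes before any energy: barriers are counted from the minimum at the reactant end of the path; unless something else is named they are given in electronic energy, in the gas phase, at B3LYP-D3(BJ)/def2-SVP.

For the climb from reactant to saddle point the calculation finds a barrier of 86.0 kcal/mol in electronic energy above the minimum at the reactant end of the path at B3LYP-D3(BJ)/def2-SVP in the gas phase. And the other end of the path? There it gives a 40.9 kcal/mol reaction energy in electronic energy between the minima at the two ends of the path at B3LYP-D3(BJ)/def2-SVP in the gas phase.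

Take away the dispersion term and you obtain a barrier of 85.3 kcal/mol in electronic energy above the minimum at the reactant end of the path at B3LYP/def2-SVP//B3LYP-D3(BJ)/def2-SVP in the gas phase. As for that term, at B3LYP-D3(BJ)/def2-SVP, in electronic energy, the D3(BJ) dispersion term moves the barrier, counted from the minimum at the reactant end of the path, by 0.7 kcal/mol, which counts as about the same.

Next in line is a level with another functional and another basis set. It yields a barrier of 83.6 kcal/mol in electronic energy above the minimum at the reactant end of the path at M06-2X/def2-TZVP//B3LYP-D3(BJ)/def2-SVP in the gas phase, beside a 37.4 kcal/mol reaction energy in electronic energy between the minima at the two ends of the path at M06-2X/def2-TZVP//B3LYP-D3(BJ)/def2-SVP in the gas phase. Against the level of the geometry, going from B3LYP-D3(BJ)/def2-SVP to M06-2X/def2-TZVP//B3LYP-D3(BJ)/def2-SVP, in electronic energy in the gas phase, lowers the barrier, counted from the minimum at the reactant end of the path, by 2.4 kcal/mol.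

What about the remaining level? The single points come out with a barrier of 84.0 kcal/mol in electronic energy above the minimum at the reactant end of the path at ωB97M-V/def2-TZVP//B3LYP-D3(BJ)/def2-SVP in the gas phase. For the reaction energy you have a 37.2 kcal/mol reaction energy in electronic energy between the minima at the two ends of the path at ωB97M-V/def2-TZVP//B3LYP-D3(BJ)/def2-SVP in the gas phase. Set beside the starting value, going from B3LYP-D3(BJ)/def2-SVP to ωB97M-V/def2-TZVP//B3LYP-D3(BJ)/def2-SVP, in electronic energy in the gas phase, lowers the barrier, counted from the minimum at the reactant end of the path, by 2.0 kcal/mol.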